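Student: How close can one get to the barrier and the saddle point geometry of this exchange between an alkene and a cyano compound when one has only the drawn structures?

Tutor: Let us begin with what the forecaster could see. It had the two reactants, `C=[CH2:9]` and `C[N:6](O)[C:5]#N`, and the two products, `C[NH:6]O` and `C=[CH:9][C:5]#N`. It was also told which bonds change. C5-C9 forms and N6-H9 forms. C9-H9 breaks and N6-C5 breaks. It saw no energy, no length and no bond order of the calculation. As drawn, C9 is an alkene carbon that carries H9, C5 is the carbon of the cyano group, and N6 bears a methyl group and a hydroxyl group beside C5. The reacting atoms C9, H9, N6 and C5 form a ring of four atoms at the transition state.

From this the forecaster reasoned toward a barrier. It thought that two strong bonds would have to give while two others are made inside a small ring, with no catalyst and no polar medium to help. The forecaster judged the vinylic bond to hydrogen to be strong and hardly acidic. It reasoned that the lone pair on the nitrogen should be a poor acceptor for the hydrogen. The forecaster assumed a product side somewhat below the reactant side, and it concluded that the barrier should be very high all the same.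

Then the geometry. The forecaster pictured the alkene attacking the cyano carbon, and it expected the new carbon-carbon contact to be fairly developed at the saddle point. The hydrogen was expected to be partly transferred, with its old bond to carbon clearly stretched. The forecaster thought that the bond from nitrogen to the cyano carbon would be stretched as well. Weighing these, the forecaster concluded that the transition state should be called central.

The RGD1 data set reports no path followed from this saddle point at a DFT level; it assigned the saddle point to this reaction with a trained classifier. The saddle point and the energies are the set's: electronic energies at B3LYP-D3/TZVP in the gas phase, each side as the set optimised it, each molecule on its own. Ours, at B3LYP-D3(BJ)/def2-SVP on the set's geometries, are the bond orders (Wiberg, IAO basis) and the IAO charges.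

Take the new carbon-carbon bond to begin with. The optimised saddle point has C5-C9 at 1.65 Å at the transition state. On that distance, the forecast of 1.75 Å for C5-C9 came out 0.10 Å too long, which counts as a hit. The hydrogen comes next: the same structure shows C9-H9 at 1.36 Å. The forecast of 1.35 Å for C9-H9 came out 0.01 Å too short, which counts as a hit. The other two sides of the ring complete the geometry, with N6-H9 at 1.41 Å and N6-C5 at 1.54 Å.

Lengths alone do not tell you how far a bond has changed, and the bond orders speak to that question. For the two forming bonds, C5-C9 has made 65% of its change in bond order, and N6-H9 has made 41% of its change in bond order. For the two breaking bonds, C9-H9 has made 55% of its change in bond order, and N6-C5 has made 32% of its change in bond order. Across the whole ring, the four forming and breaking bonds have made 49% of their change in bond order on average. As to the look of the saddle point, the blind forecast that the transition state would be central holds: the transition state is central.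

Now the energies. Between the two sides the calculation finds a reaction energy of -11.7 kcal/mol. For the way back there is a reverse barrier of 83.8 kcal/mol above the separate products. In the forward direction the climb comes out as a barrier above the separate reactants that comes to 72.1 kcal/mol. Here the blind forecast of 75.0 kcal/mol for the barrier came out 2.9 kcal/mol too high.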